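Read the groups on the reacting atoms straight off this drawing: `O=[N+]([O-])/[CH:6]=[CH:5]/[CH2:4][SiH3:3]>>O=[N+]([O-])[C@H:6]([CH:5]=[CH2:4])[SiH3:3]`. As drawn, from left to right, this step is a 1,3-silyl shift of an allylsilane.

What sits on C6? It bears the nitro group, attached through nitrogen, and one hydrogen, and it is joined to C5 by a double bond. As drawn, that nitrogen carries a formal plus charge and one of its two oxygens a formal minus charge, and the nitro group as a whole is neutral. C5 bears one hydrogen and stands between C6 and C4. And C4? It is a methylene carbon with two hydrogens, joined to C5 by a single bond and to the silyl group through Si3. Si3 carries three hydrogens. The double bond is drawn trans, with the nitro group and C4 on opposite sides of it.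

Now you can trace the chain of reacting atoms: Si3, C4, C5, C6. Silicon stands at one end of that chain, and the carbon with the nitro group stands at the other.

Which bonds change? Si3-C6 forms. Si3-C4 breaks. C4-C5 rises to a double bond, and C5-C6 drops to a single bond. The nitro group stays on C6, and Si3 keeps its three hydrogens.

What is new on the right-hand side? C6 is now a stereocentre, bearing the nitro group, the silyl group, one hydrogen and C5, and C4 is the methylene end of a new terminal double bond to C5.

Counted from the reactant at its lowest located minimum; in this class one molecule passes through the saddle point; all at B3LYP-D3(BJ)/def2-SVP in the gas phase, the geometries and harmonic frequencies too. Zero-point energy is what a molecule's vibrations keep at absolute zero; a barrier takes in its change from starting point to saddle point. 44.5 kcal/mol in electronic energy, 43.6 kcal/mol with zero-point energy: a correction of -0.9 kcal/mol. Over 145 counted reactions of the class: a median of -1.1 kcal/mol, -1.3 kcal/mol to -0.9 kcal/mol for four in five. Among these reactions a correction of -1.1 kcal/mol brought the electronic barrier to the one with zero-point energy, within a margin of 0.2 kcal/mol, in at least four cases in five. For this reaction the median correction gives 43.4 kcal/mol, the computed barrier 43.6 kcal/mol: a gap of 0.2 kcal/mol, inside the margin.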